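What the forecaster could see was the pair of drawn reactants, the drawn product, the list of bonds that change, and the level and medium for which a barrier was asked. What it could not see was any energy, any length or any bond order from the calculation. The reaction is `[CH2:4]=[CH:9][CH:6]=[CH2:2].CC(=O)/[CH:7]=[CH:3]/Cl>>CC(=O)[C@H:7]1[CH2:4][CH:9]=[CH:6][CH2:2][C@@H:3]1Cl`, and partner A is `[CH2:4]=[CH:9][CH:6]=[CH2:2]`, which bears C2, C4, C6 and C9, and partner B is `CC(=O)/[CH:7]=[CH:3]/Cl`, which bears C3 and C7. Read off the drawing, C4-C7 forms and C2-C3 forms, and the product holds a six-membered carbon ring. In the same step C4-C9 drops to a single bond, C6-C2 drops to a single bond, C7-C3 drops to a single bond, and C9-C6 rises to a double bond. C7 carries the acetyl group and C3 carries the chlorine. The path in question is the exo one, with the acetyl carbonyl group s-cis to the reacting C7-C3 double bond.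

From these structures the forecaster reasoned that both substituents of the alkene would pull electron density from it and lower its empty orbital. The forecaster judged the acetyl group to be the stronger of the two activators, and it thought the chlorine a weaker and more ambiguous one. It reasoned, mistakenly, that the acetyl group would polarise the alkene so that C7 would carry the larger orbital coefficient, which in the empty orbital of an enone lies on the β carbon, here C3. C4-C7 was therefore expected to be the shorter and more developed of the two new bonds at the saddle point, while C2-C3 was expected to be the longer one. On the barrier, the forecaster reasoned that an alkene activated in this way should react more readily than an unactivated one. It thought that bringing two molecules into one would cost entropy, so that the free energy of activation should carry that penalty on top. The forecaster pictured a ring only partly closed at the saddle point, and its guess for the position of the transition state was early.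

The geometry comes before any energy. The optimised saddle point, in which the reacting atoms form a ring of six, has a single imaginary frequency of 467i cm-1. Along the acetyl-bearing side it shows C4-C7 at 2.44 Å at the transition state; on this distance, the forecast of 2.15 Å for C4-C7 was 0.29 Å too short. On the chlorine-bearing side the structure has C2-C3 at 2.11 Å. The forecast of 2.45 Å for C2-C3 was 0.34 Å too long. At the far end of the path the two bonds reach their product values, with C4-C7 at 1.54 Å at the product end of the path and C2-C3 at 1.53 Å.

How far the bonding has changed at the saddle point is a separate question from the distances, and it needs a definition: by bond order is meant the Wiberg bond order in the IAO basis, at B3LYP-D3(BJ)/def2-SVP. For the acetyl-bearing side, C4-C7 has covered 27% of the way to its product bond order at the transition state, and for the other side C2-C3 has covered 41% of the way to its product bond order. The guess that C4-C7 would be the shorter and more developed of the new bonds does not hold. Over the pair, the two forming bonds have made 34% of their change in bond order on average. As to where the saddle point lies along the path, the blind forecast that the transition state would be early holds: this is an early transition state. The calculation also finds that along the path the bonds change in one stage.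

The energies need their convention stated once: barriers are counted from the separated molecules; unless something else is named they are given in free energy (harmonic, 1 atm), in the gas phase, at ωB97M-V/def2-TZVP//B3LYP-D3(BJ)/def2-SVP. A decomposition of the electronic barrier is available at the level of the geometry, where the 18.2 kcal/mol of electronic energy to distort partner A, the 12.3 kcal/mol of electronic energy to distort partner B and the electronic interaction energy of -18.9 kcal/mol between them add up to the barrier of 11.6 kcal/mol in electronic energy above the separated molecules at B3LYP-D3(BJ)/def2-SVP in the gas phase. Two continuum models of a surrounding medium were tried as well. With the one, going from the gas phase to the SMD (solvation model based on density) continuum model of acetonitrile at B3LYP-D3(BJ)/def2-SVP, in electronic energy, moves the barrier, counted from the separated molecules, by 0.2 kcal/mol, which counts as about the same. With the other, going from the gas phase to the SMD (solvation model based on density) continuum model of toluene at B3LYP-D3(BJ)/def2-SVP, in electronic energy, moves the barrier, counted from the separated molecules, by 0.3 kcal/mol, which counts as about the same. The products side is characterised by a reaction energy in free energy (harmonic, 1 atm) between the separate, relaxed molecules of the two sides at ωB97M-V/def2-TZVP//B3LYP-D3(BJ)/def2-SVP in the gas phase that comes to -29.4 kcal/mol. For the free energy of activation the choice of functional and basis set can be followed on fixed structures: keeping the structures of the saddle point and of the minima on both sides as B3LYP-D3(BJ)/def2-SVP gave them, the barrier in free energy (harmonic, 1 atm) above the separated molecules in the gas phase is 26.3 kcal/mol at B3LYP-D3(BJ)/def2-SVP, 36.0 kcal/mol at B3LYP/6-31G(d), 29.7 kcal/mol at B3LYP-D3(BJ)/def2-TZVP, 31.5 kcal/mol at M06-2X/def2-TZVP and 32.6 kcal/mol at ωB97M-V/def2-TZVP. Regarding the height of that climb, the blind forecast of 23.5 kcal/mol for the barrier in free energy (harmonic, 1 atm) above the separated molecules at ωB97M-V/def2-TZVP//B3LYP-D3(BJ)/def2-SVP in the gas phase was 9.1 kcal/mol too low.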